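The bromo diene `Br[C:2]([CH:1]=[CH2:8])=[CH2:5]` carries bromine on C2, and the diene `FC(F)(F)[C:2]([CH:1]=[CH2:8])=[CH2:5]` carries a trifluoromethyl group on the same atom. In both, C5 is a methylene end directly beside C2, and C8 is the methylene end at the other terminus, joined to C1. Each diene meets the aldehyde `c1cncc(C[CH:6]=[O:4])c1`, where C6 bears the pyridylmethyl arm and is double-bonded to O4. The whole change for the bromo member is drawn as `Br[C:2]([CH:1]=[CH2:8])=[CH2:5].c1cncc(C[CH:6]=[O:4])c1>>Br[C:2]1=[CH:1][CH2:8][C@@H:6](Cc2cccnc2)[O:4][CH2:5]1`. Two bonds form, C8-C6 and C5-O4, and a six-membered ring closes. C1-C2 rises to a double bond, while C2-C5 and C8-C1 drop to single bonds and C6-O4 drops to a single bond. C2 stands outside the four atoms that take up a new bond. The varied group therefore sits one atom away from C5, a carbon that gains a bond to oxygen.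

The forecaster reasoned that the reaction would hang on how readily the diene would give up electron density to C6 and O4. It reasoned that bromine would withdraw weakly but would give a lone pair back to the diene. That donation should leave C5 somewhat richer, which the forecaster mistakenly took to favour attack by oxygen, though oxygen is the nucleophilic end of the carbonyl group and prefers an electron-poor carbon. The forecaster thought that the trifluoromethyl group would withdraw strongly and would drain density from C5. The forecaster expected the bromo member to have the lower barrier. It also guessed a size for the gap between the two barriers.

Unless something else is named, barriers are counted from the separated molecules and given in electronic energy, in the gas phase, at ωB97M-V/def2-TZVP//B3LYP-D3(BJ)/def2-SVP. The blind forecast that the bromo member would have the lower barrier does not hold: the barrier in electronic energy above the separated molecules at ωB97M-V/def2-TZVP//B3LYP-D3(BJ)/def2-SVP in the gas phase for the trifluoromethyl member, 22.7 kcal/mol, is lower than that for the bromo member, 25.5 kcal/mol. Stated from one member to the other, the barrier in electronic energy above the separated molecules at ωB97M-V/def2-TZVP//B3LYP-D3(BJ)/def2-SVP in the gas phase of the trifluoromethyl member lies 2.8 kcal/mol below that of the bromo member. On the size of that gap, the blind forecast of 2.5 kcal/mol for the gap by which the bromo member would lie below the other, both barriers taken in electronic energy above the separated molecules at ωB97M-V/def2-TZVP//B3LYP-D3(BJ)/def2-SVP in the gas phase, came out 5.3 kcal/mol too large.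

Now to the transition state of each member, where the reacting atoms form a ring of six atoms on the exo path. A group on C2 directs attention to C5 and O4 at the C5-O4 bond, and then to C8 and C6 at the C8-C6 bond. The bond orders are of Wiberg's kind, in the IAO basis and the charges are IAO charges, at B3LYP-D3(BJ)/def2-SVP. For these four atoms and the two forming bonds, the two members are about the same in the mean share of their change in bond order that the two forming bonds have made, the charge on C8, the charge on C5, the charge on C6, the charge on O4 and the synchronicity, all at the transition state. Along the path, the transition state is central in both members.

The step ends at `BrC1=CC[C@@H](Cc2cccnc2)OC1` for the bromo member and at `FC(F)(F)C1=CC[C@H](Cc2cccnc2)OC1` for the trifluoromethyl member. Between the two sides of each reaction, the reaction energy in electronic energy between the separate, relaxed molecules of the two sides at ωB97M-V/def2-TZVP//B3LYP-D3(BJ)/def2-SVP in the gas phase for the trifluoromethyl member, -31.4 kcal/mol, is lower than that for the bromo member, -29.9 kcal/mol. For a second pair of barriers, the barrier in electronic energy above the separated molecules at B3LYP-D3(BJ)/def2-SVP in the gas phase for the trifluoromethyl member, 17.2 kcal/mol, is lower than that for the bromo member, 19.5 kcal/mol.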